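A: Start with what is drawn. The reactant is `C/[CH:2]=[C:5](\N)[NH:8][C:4](=O)O`. C5 carries a free amino group and the nitrogen N8, and it is doubly bonded to C2, which bears a methyl group and a hydrogen. N8 bears a hydrogen and the carboxyl carbon C4, with its carbonyl oxygen and its hydroxyl group.

B: And the product?

A: The product is `[H]/[N:8]=[C:5](\N)[C@@H:2](C)[C:4](=O)O`. The carboxyl group now sits on C2. So N8-C4 breaks and C4-C2 forms. In the drawing C5-C2 drops to a single bond and N8-C5 rises to a double bond.

B: With C4, N8, C5 and C2 as the reacting atoms, the transition state is a ring of four atoms. What would one expect from that?

A: The forecaster reasoned that a shift of a carboxyl group through such a ring should cost a good deal of energy. It thought that the amino group on C5 would give some help.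

B: Help of what kind?

A: The forecaster argued that the amino group would make C2 nucleophilic and that N8 would let go of C4 willingly. It pictured the fragment around C5 bearing positive character and the carboxyl carbon bearing negative character. From this polar picture the forecaster concluded that the breaking of N8-C4 would run ahead of the making of C4-C2.

B: Would the carboxyl group come free, then?

A: The forecaster thought that the migrating carbon would stay bound throughout, so it expected a single stage with no intermediate. It judged that the saddle point should lie near the middle of the path.

B: Then let us walk the path. Conventions before anything else.

A: For the energies, unless something else is named, an energy here is an electronic energy at B3LYP-D3(BJ)/def2-SVP in the gas phase, and a barrier is counted from the minimum at the reactant end of the path. For the rest, the charges are IAO charges and the bond orders are of Wiberg's kind, in the IAO basis.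

B: Where does C4 stand between its two partners at the top?

A: Look at both distances from C4: at 49% of the stretch of the path in which the bonds change the electronic energy at B3LYP-D3(BJ)/def2-SVP in the gas phase is 51.9 kcal/mol above the minimum at the reactant end of the path, with C4-C2 at 1.98 Å (bond order 0.48), N8-C4 at 1.59 Å (0.72).

B: Is that point the saddle itself?

A: Yes, the transition state comes at 49% of the stretch of the path in which the bonds change. On its position, the blind forecast that the transition state would be central holds: judged by how far the bond changes have come, the transition state is central.

B: How high is the climb, then?

A: The path tops out at a barrier in electronic energy above the minimum at the reactant end of the path at B3LYP-D3(BJ)/def2-SVP in the gas phase that comes to 51.9 kcal/mol. A single-point energy on the same geometries yields a barrier in electronic energy above the minimum at the reactant end of the path at ωB97M-V/def2-TZVP//B3LYP-D3(BJ)/def2-SVP in the gas phase that comes to 50.4 kcal/mol.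

B: And against the number that was ventured?

A: The blind forecast of 42.0 kcal/mol for the barrier in electronic energy above the minimum at the reactant end of the path at B3LYP-D3(BJ)/def2-SVP in the gas phase lies 9.9 kcal/mol under the calculated value.

B: Go on toward the product. What should I watch?

A: The same two contacts of C4, now on the far side of the top: at 76% of the stretch of the path in which the bonds change the electronic energy at B3LYP-D3(BJ)/def2-SVP in the gas phase is 39.1 kcal/mol above the minimum at the reactant end of the path, with C4-C2 at 1.72 Å (bond order 0.80), N8-C4 at 1.89 Å (0.31).

B: Is there any pause on the way?

A: As to the shape of the path, the blind forecast that the path would run in one stage holds: along the path the bonds change in one stage.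

B: Which leaves the sequence of the two bonds at C4.

A: Two markers can be placed. C4-C2 is half changed at 48% of the stretch of the path in which the bonds change, and N8-C4 is half changed at 61% of that stretch.

B: What becomes of the sequence question?

A: Here the blind forecast that N8-C4 would change before C4-C2 along the path has the numbers leaning against it: they put C4-C2 ahead, though not by enough on every measure for a firm call.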